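`C=C[N:2]=[N+:1]=[N-:6].CCC(=O)/[CH:7]=[CH:5]/C`

Two bonds to make: N2-C7 and N6-C5, in `C=C[N:2]=[N+:1]=[N-:6].CCC(=O)/[CH:7]=[CH:5]/C>>C=C[N:2]1[N:1]=[N:6][C@H:5](C)[C@H:7]1C(=O)CC`. I read the drawing atom by atom. N2 carries the vinyl group. C7 carries the carbonyl group. C5 carries the methyl group. No bond is drawn as breaking outright. C7-C5 drops to a single bond. N2-N1 drops to a single bond. The new ring holds five atoms: N2, N1, N6, C5 and C7. The step drawn here, read from left to right, is a 1,3-dipolar cycloaddition of an azide to an alkene.

That settles the atoms and bonds, so now my questions. How high is the barrier? One saddle point can carry several numbers. Which kind of energy am I quoting? From which zero am I counting? I fix my convention before I touch a single number. Barriers are counted from the separated molecules; unless something else is named they are given in electronic energy, in the gas phase, at ωB97M-V/def2-TZVP//B3LYP-D3(BJ)/def2-SVP.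

Here is my base value. The saddle point carries a barrier of 19.2 kcal/mol in electronic energy above the separated molecules at ωB97M-V/def2-TZVP//B3LYP-D3(BJ)/def2-SVP in the gas phase.

I keep the zero fixed and walk through the kinds of energy one at a time. Zero-point energy is the energy of vibration that every molecule retains even at absolute zero. With that term in, I have a barrier of 20.5 kcal/mol in electronic energy with zero-point energy above the separated molecules at ωB97M-V/def2-TZVP//B3LYP-D3(BJ)/def2-SVP in the gas phase. Enthalpy comes next, with a barrier of 19.9 kcal/mol in enthalpy above the separated molecules at ωB97M-V/def2-TZVP//B3LYP-D3(BJ)/def2-SVP in the gas phase. Then I take free energy, and the calculation gives a barrier of 33.2 kcal/mol in free energy (harmonic, 1 atm) above the separated molecules at ωB97M-V/def2-TZVP//B3LYP-D3(BJ)/def2-SVP in the gas phase. Now I change the treatment of the low modes. That step gives a barrier of 34.0 kcal/mol in free energy (low modes after Grimme, 1 atm) above the separated molecules at ωB97M-V/def2-TZVP//B3LYP-D3(BJ)/def2-SVP in the gas phase. The standard state is the last thing I change. I write down a barrier of 31.3 kcal/mol in free energy (harmonic, 1 M) above the separated molecules at ωB97M-V/def2-TZVP//B3LYP-D3(BJ)/def2-SVP in the gas phase. The version with the treated low modes is a barrier of 32.1 kcal/mol in free energy (low modes after Grimme, 1 M) above the separated molecules at ωB97M-V/def2-TZVP//B3LYP-D3(BJ)/def2-SVP in the gas phase.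

Now I leave the separated molecules. Where else can the count begin? The two partners also form a complex, and that minimum stands at the reactant end of the path. I go back to electronic energy for this zero. The same saddle point has a barrier of 23.6 kcal/mol in electronic energy above the complex of the two partners at ωB97M-V/def2-TZVP//B3LYP-D3(BJ)/def2-SVP in the gas phase. Its free-energy counterpart is a barrier of 26.6 kcal/mol in free energy (harmonic, 1 atm) above the complex of the two partners at ωB97M-V/def2-TZVP//B3LYP-D3(BJ)/def2-SVP in the gas phase.

How far apart do my two zeros lie? Counted from the complex of the two partners the barrier in electronic energy at B3LYP-D3(BJ)/def2-SVP in the gas phase is 5.9 kcal/mol higher than counted from the separated molecules. Keep basis-set superposition in mind: with a double-zeta basis, partners that sit close use each other's basis functions, so the complex and the saddle point both come out a few kcal/mol too low relative to the separated molecules.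

One question remains: where does the step lead? The step has a reaction energy of -18.9 kcal/mol in electronic energy between the minima at the two ends of the path at B3LYP-D3(BJ)/def2-SVP in the gas phase. It also has a reaction energy of -24.2 kcal/mol in electronic energy between the minima at the two ends of the path at ωB97M-V/def2-TZVP//B3LYP-D3(BJ)/def2-SVP in the gas phase.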